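For the step `C1COC([C:9]#[CH:1])O1.C[BH:5]C>>C[B:5](C)/[CH:1]=[CH:9]/C1OCCO1`, how far has each changing bond come at the transition state, and what does the step cost?

As drawn, from left to right, this step is a hydroboration of an alkyne by a free monomeric borane, boron and hydrogen adding to one side over four centres. Partner A is `[CH:1]#[C:9]C1OCCO1`, which bears C1 and C9, and partner B is `C[BH:5]C`, which bears B5 and H5.

Start with the drawn structures. C1 is the terminal alkyne carbon and carries one hydrogen. Its neighbour C9 is bonded to a ring carbon that is joined to both oxygen atoms of a five-membered ring. Boron carries two methyl groups besides H5. Two bonds form, C1-B5 and C9-H5, and one breaks, B5-H5. The product is drawn with a double bond between C1 and C9, with boron on C1 and the former H5 on C9. Three questions follow from this drawing. How long is each of the three bonds at the saddle point? Does boron or hydrogen make more headway toward its new partner? Has B5-H5 given way while the new bonds are still long?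

The optimised structure has 1.83 Å for C1-B5 and 1.94 Å for C9-H5 and 1.24 Å for B5-H5 at the transition state. Against these stand C1-B5 measuring 1.56 Å at the product end of the path and C9-H5 measuring 1.10 Å, and also B5-H5 measuring 1.22 Å at the reactant end of the path.

How far has each bond travelled? Bond orders are Wiberg bond orders in the IAO basis and charges are IAO charges, at B3LYP-D3(BJ)/def2-SVP. C1-B5 has covered 45% of the way to its product bond order at the transition state. C9-H5 has covered 9% of the way to its product bond order. B5-H5 has covered 17% of the way to its product bond order. Turning to the two new bonds, at the transition state, C1-B5 is further along than C9-H5, and the numbers behind this are plain: the bond order of C9-H5 at the transition state, 0.08, is smaller than that of C1-B5, 0.49.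

Where between reactant and product does this point lie? The three forming and breaking bonds have made 24% of their change in bond order on average at the transition state, and the transition state is early. The calculation assigns a synchronicity of 0.55 at the transition state, and the path runs in one stage.

Which bond carries the motion across the saddle point? The structure has a single imaginary frequency of 221i cm-1, and of the stretching of the three forming and breaking bonds in the imaginary mode, C9-H5 makes up 75%.

Now the energies. The setting, unless another is named: free energy (harmonic, 1 atm), ωB97M-V/def2-TZVP//B3LYP-D3(BJ)/def2-SVP, the gas phase, with a barrier measured from the complex of the two partners.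

Which partner gives electrons to the other? Among the frontier orbitals, the gap from the HOMO of partner A to the LUMO of partner B at B3LYP-D3(BJ)/def2-SVP, 6.6 eV, is smaller than the gap from the HOMO of partner B to the LUMO of partner A at B3LYP-D3(BJ)/def2-SVP, 8.9 eV. Boron carries 0.21 e on B5 at the reactant end of the path, and then 0.03 e on B5 at the transition state. On the alkyne, C1 carries -0.19 e on C1 at the reactant end of the path, and then -0.14 e on C1 at the transition state. Its neighbour C9 carries -0.05 e on C9 at the reactant end of the path, and then 0.06 e on C9 at the transition state.

How high is the climb to the saddle point? The calculation gives a 9.4 kcal/mol barrier at ωB97M-V/def2-TZVP//B3LYP-D3(BJ)/def2-SVP in the gas phase, in free energy (harmonic, 1 atm), above the complex of the two partners.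

Where does the step end? The path closes with a -44.0 kcal/mol reaction energy at ωB97M-V/def2-TZVP//B3LYP-D3(BJ)/def2-SVP in the gas phase, in free energy (harmonic, 1 atm), between the minima at the two ends of the path.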